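Working this one from the forecaster's seat. It had the drawn structures, the bonds that change, the level, the medium and the questions asked. It had nothing from the calculation: no energy, no length, no bond order.

The step as drawn: `C[B:3](C)[CH2:4][C:7](c1ccc(C#N)cc1)=[O:8]>>C[B:3](C)[O:8][C:7](c1ccc(C#N)cc1)=[CH2:4]`. The step drawn here, read from left to right, is a 1,3-shift of boron from carbon to oxygen in an alpha-boryl ketone.

Reading the left side: B3 carries two methyl groups and is joined to C4, a methylene carbon. C4 is joined to the carbonyl carbon C7, which carries O8 and an aryl ring with a cyano group para to it. Reading the right side: B3 sits on O8, and C4 is a methylene end joined to C7 by a double bond. In the drawing, B3-C4 breaks and B3-O8 forms. C4-C7 rises to a double bond and C7-O8 drops to a single bond.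

Now the forecast. One would expect the empty orbital on B3 to draw it toward a lone pair on O8. The forecaster pictured a cyclic arrangement with B3 bridging C4 and O8. The forecaster thought the methyl groups on B3 would leave the empty orbital open to that approach. It reasoned that forcing the atoms into that arrangement would be the main source of the barrier, and that B3 lying close to O8 in the reactant would keep the cost in check. The forecaster judged a boron-oxygen bond to be much stronger than a boron-carbon bond, so the step should run clearly downhill. It also expected the product to gain from a carbon-carbon double bond in conjugation with the aryl ring. The forecaster reasoned that a step of that kind should reach its transition state before the midpoint. The forecaster expected B3-C4 to be stretched only in part. It expected the forming B3-O8 to be still long, beyond its final length. The forecaster concluded with one figure for the barrier and one for each of the two lengths, and it guessed an early transition state.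

Now the calculation, item by item. The path has a single stage, and the saddle point on it has a single imaginary frequency of 379i cm-1. Unless something else is named, an energy here is an electronic energy at ωB97M-V/def2-TZVP on geometries from B3LYP-D3(BJ)/def2-SVP in the gas phase, and a barrier is counted from the minimum at the reactant end of the path. For this step the calculation gives a barrier of 7.6 kcal/mol in electronic energy above the minimum at the reactant end of the path at ωB97M-V/def2-TZVP//B3LYP-D3(BJ)/def2-SVP in the gas phase. The blind forecast of 18.0 kcal/mol for the barrier in electronic energy above the minimum at the reactant end of the path at ωB97M-V/def2-TZVP//B3LYP-D3(BJ)/def2-SVP in the gas phase lies 10.4 kcal/mol over the calculated value. For the overall change, the computed figure is a reaction energy of -18.1 kcal/mol in electronic energy between the minima at the two ends of the path at ωB97M-V/def2-TZVP//B3LYP-D3(BJ)/def2-SVP in the gas phase.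

Then the geometry, taking the bond that breaks to begin with. The path opens with B3-C4 at 1.60 Å at the reactant end of the path. The saddle point has B3-C4 at 1.88 Å at the transition state. The forecast of 1.85 Å for B3-C4 is 0.03 Å shorter than the calculated value and counts as a hit.

The forming bond is next, and the optimised structure has B3-O8 at 1.57 Å. On that distance, the forecast of 1.75 Å for B3-O8 is 0.18 Å longer than the calculated value. Its end point in the calculation is B3-O8 at 1.38 Å at the product end of the path.

That leaves the question of how far along the saddle point sits. By bond order is meant the Wiberg bond order in the IAO basis, by charge the IAO charge, at B3LYP-D3(BJ)/def2-SVP. Charges on the three atoms of the shift come in here, for comparison along the path: it opens with a charge of 0.37 e on B3 at the reactant end of the path, a charge of -0.43 e on C4 and a charge of -0.41 e on O8. The saddle point carries a charge of 0.33 e on B3 at the transition state, a charge of -0.43 e on C4 and a charge of -0.36 e on O8. Turning to the bonds themselves, the saddle point has B3-O8 with a bond order of 0.71 and B3-C4 with a bond order of 0.56. Around C7 the optimised structure has C4-C7 with a bond order of 1.30 and C7-O8 with a bond order of 1.33. The motion across the saddle point comes next: of the stretching of the two forming and breaking bonds in the imaginary mode, B3-C4 makes up 82%, and of the stretching of the two forming and breaking bonds in the imaginary mode, B3-O8 makes up 18%. In terms of progress, B3-O8 has made 58% of its change in bond order at the transition state, and B3-C4 has made 42% of its change in bond order. B3-O8 is further along than B3-C4 at the transition state. The two forming and breaking bonds have made 50% of their change in bond order on average at the transition state. The blind forecast that the transition state would be early does not hold: the transition state is central.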